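The question: for the step `Cc1ccc(C(C)(C)[S@H+:6][SiH2-:7])cc1>>Cc1ccc(C(C)(C)[S:6][SiH3:7])cc1`, what changes at the reacting atoms, and what does the change cost? When H6 stands between S6 and Si7, how far has each of its two bonds come?

The step drawn here, read from left to right, is a shift of a hydrogen from sulfur to silicon in the Lewis adduct of a silylene with a single thiol molecule, the second half of the insertion into the S-H bond, computed in the gas phase.

Start from the drawing. In the reactant, S6 has three bonds: to H6, to Si7 and to a tertiary carbon that carries two methyl groups and a para-methylphenyl ring. S6 bears a formal positive charge. Si7 bears a formal negative charge and holds two hydrogens of its own. In the product, S6 has two bonds, Si7 holds three hydrogens, and both formal charges are gone. One bond forms, Si7-H6, and one breaks, S6-H6. Si7-S6 is drawn as a single bond on both sides, and the tertiary carbon and its ring change no bond as drawn.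

That leaves three open points. How long are the two bonds to H6 at the transition state? Has one of them gone further than the other? What becomes of the charges on the three reacting atoms?

Take the lengths. The path opens with an S6-H6 distance of 1.36 Å at the reactant end of the path and closes with an Si7-H6 distance of 1.49 Å at the product end of the path. The optimised transition state, with a single imaginary frequency of 871i cm-1, has 1.64 Å for Si7-H6 and 1.63 Å for S6-H6 at the transition state.

Now the progress of the bonds. For this, the bond orders are of Wiberg's kind, in the IAO basis and the charges are IAO charges, at B3LYP-D3(BJ)/def2-SVP. The structure carries an Si7-H6 bond order of 0.55 at the transition state, an S6-H6 bond order of 0.42 and an Si7-S6 bond order of 0.78. How far does that place each bond on its way? Si7-H6 stands at 60% of its change in bond order, and S6-H6 stands at 59% of its change in bond order. At the transition state, Si7-H6 and S6-H6 are about equally far along, and this is a central transition state. The path runs in one stage.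

And the charges? They start as a charge of -0.08 e on Si7 at the reactant end of the path, a charge of 0.18 e on S6 and a charge of 0.09 e on H6. The crossing itself carries a charge of 0.18 e on Si7 at the transition state, a charge of -0.07 e on S6 and a charge of 0.05 e on H6.

What remains is the cost of the crossing. Unless something else is named, an energy here is a free energy (harmonic, 1 atm) at ωB97M-V/def2-TZVP on geometries from B3LYP-D3(BJ)/def2-SVP in the gas phase and a barrier is counted from the reactant at its lowest located minimum. The calculation places the step at a 19.1 kcal/mol barrier in free energy (harmonic, 1 atm) above the reactant at its lowest located minimum at ωB97M-V/def2-TZVP//B3LYP-D3(BJ)/def2-SVP in the gas phase.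

Where does the step end? Its end point comes with a reaction energy that comes to -43.1 kcal/mol in free energy (harmonic, 1 atm) between the reactant and the product, each at its lowest located minimum at ωB97M-V/def2-TZVP//B3LYP-D3(BJ)/def2-SVP in the gas phase.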